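Take a look at the step on the board: `c1cc(C2=[CH:2][C:4](c3c(cc(cc3O)O[C@H]3[C@@H]([C@@H](O)[C@@H]([C@@H](CO)O3)O)O[C@H]3[C@@H]([C@@H]([C@@H](O)[C@H](C)O3)O)O)O2)=[CH2:8])ccc1O.C[C:3](C)C>>c1cc(ccc1O)C1Oc2c(c(O)cc(O[C@@H]3O[C@H](CO)[C@H]([C@@H]([C@H]3O[C@@H]3O[C@@H](C)[C@@H]([C@@H](O)[C@H]3O)O)O)O)c2)[C:4]([CH:2]=1)[CH2:8][C:3](C)(C)C`. The forecaster's first thought was that the tert-butyl radical should attack C8, the bare terminal methylene carbon. What would that attack buy? The forecaster reasoned that the new sigma bond C8-C3 would form at the expense of a weak pi bond. It reasoned that the unpaired electron would end up on C4 and spread over the rings, and it judged the step strongly exergonic.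

What about polarity? The forecaster argued that an electron-rich radical should suit C8, which it mistook for the electrophilic end of a conjugated acceptor; C8 is in fact the nucleophilic end of an electron-rich dienol ether. And the size of the attacking radical? It judged that penalty small at a bare methylene group far from the sugar chains.

Where should the transition state sit? The forecaster concluded that the driving force and the supposed polarity would make it very early, with the forming bond C8-C3 remaining long. And the barrier? It reasoned that the same driving force would keep the electronic barrier down, and that soft motions lost at the saddle point would add to the free energy barrier.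

Now read the drawing once more, and you have the step in plain terms. C3 carries three methyl groups, C8 bears two hydrogens and is double-bonded to C4, and C4-C2 is drawn single on both sides. The drawing shows an attack of a carbon radical at the methylene carbon of a vinyl arene.

What does the forming bond measure? You find C8-C3 of length 2.43 Å in the transition state; the forecast of 2.43 Å for C8-C3 came out right to the printed digit. Set beside it C8-C3 at 1.55 Å at the path's end.

What about the bond that C8 shares with C4? As drawn, C8-C4 becomes a single bond. For this bond you have C8-C4 of length 1.34 Å at the reactant end, C8-C4 at 1.36 Å at the saddle and C8-C4 at 1.50 Å in the path's last minimum. Now look at the other side of C4, inside the ring, where you read C4-C2 at 1.46 Å at the reactant end of the path, C4-C2 at 1.45 Å at the transition state and C4-C2 at 1.39 Å at the path's product end.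

That brings you to the energies. Barriers count from the complex of the two partners, in gas-phase free energy (low modes after Grimme, at 298 K and 1 atm). Behind the energies and coordinates stands the neural network potential OrbMol v2.

What does the step as a whole come to? The computation returns a -32.6 kcal/mol reaction energy between the minima at either end. And how high is the climb? You are looking at a 4.9 kcal/mol barrier, and the blind guess of 5.0 kcal/mol for the barrier was 0.1 kcal/mol too high. Just one starting arrangement and conformer of the partners was followed. The potential approximates ωB97M-V/def2-TZVPD.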